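`CC[N+:8](=[CH2:6])[O-:4].FC(F)(F)[C:5]#[CH:2]>>CC[N:8]1[CH2:6][CH:2]=[C:5](C(F)(F)F)[O:4]1`

`c1ccc([N+:8](=[CH2:6])[O-:4])cc1.FC(F)(F)[C:5]#[CH:2]>>FC(F)(F)[C:5]1=[CH:2][CH2:6][N:8](c2ccccc2)[O:4]1`

The pair shown is made of two reactions of a single class: from left to right as drawn, a 1,3-dipolar cycloaddition of a nitrone to an alkyne each time.

Same in both reactions: the alkyne partner, with hydrogen on C2 and the trifluoromethyl group on C5, and the five labelled atoms C2, C5, C6, N8 and O4. Left-hand side of the ethyl member: a nitrone with an ethyl group on N8, plus that alkyne. Left-hand side of the phenyl member: a nitrone with a phenyl group on N8, plus the same alkyne. In each nitrone, N8 carries a positive formal charge, O4 a negative one, and C6 is a methylene end double-bonded to N8. Right-hand side, each time: one uncharged molecule with a five-membered ring running N8, C6, C2, C5, O4 and back to N8.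

New on the right: C6-C2 and O4-C5, two bonds absent on the left. C6-N8 drops to a single bond. C2-C5, a triple bond on the left, is a ring double bond on the right. Both formal charges are gone. Between the labelled atoms, every bond drawn on the left is still there on the right in some form.

The one changed group is the substituent on N8: ethyl in the ethyl member, phenyl in the phenyl member. On both sides it stands directly on N8, an atom whose bonds change. On the right, N8 is the ring nitrogen, next to C6 and O4, the atoms that carry the new bonds.

A reaction energy is, for both members, the difference between the separate, relaxed molecules of the two sides, left-hand side subtracted from right-hand side; lower means further towards the negative; at 1.0 kcal/mol or less apart, two reaction energies are too close to call; only the medium changes; the reaction energies stay electronic and at B3LYP-D3(BJ)/def2-SVP; in the solvent model no structure is relaxed again: reactants and products stand as optimised in the gas phase.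

In the gas phase the ethyl member shows a reaction energy of -54.2 kcal/mol, the phenyl member one of -58.4 kcal/mol; the two differ by 4.2 kcal/mol, with the phenyl member the lower.

For the reaction energy in a conductor-like polarizable continuum model of toluene the calculation returns -51.7 kcal/mol for the ethyl member and -56.1 kcal/mol for the phenyl member; the two differ by 4.4 kcal/mol, with the phenyl member the lower.

On paper, the phenyl member's reaction forwards and the ethyl member's backwards add up to an exchange, whose energy is the phenyl member's reaction energy less the ethyl member's.

Between the gas phase and the conductor-like model of toluene the shifts in reaction energy are +2.5 kcal/mol for the ethyl member, +2.3 kcal/mol for the phenyl member; the difference was -4.2 kcal/mol and becomes -4.4 kcal/mol: a change of 0.2 kcal/mol.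

The count for this class covers 301 pairs built from 307 reactions: a pair's difference changes by a median of 0.2 kcal/mol, against 2.9 kcal/mol for a reaction energy alone, both as sizes; in eight pairs out of ten the change is 0.5 kcal/mol or less; a lower member can be named in the gas phase in 193 pairs: in the conductor-like model of toluene the same member is lower in 183, the other in none, and the call is too close in 10; that count includes this pair.

On a further pair from this class, no correction is applied: the difference in the gas phase is taken over in the conductor-like model of toluene, and eight times out of ten that misses by 0.5 kcal/mol or less; in 183 of the 193 ranked pairs the lower member stays the same; for a single reaction energy the median shift is 2.9 kcal/mol, two times the difference's 0.2 kcal/mol or more; the 0.5 kcal/mol reflects how the differences scatter, not how accurate the continuum model is.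

This pair: a change of 0.2 kcal/mol in the difference, within the 0.5 kcal/mol that covers eight pairs in ten; in the gas phase as in the conductor-like model of toluene, the lower reaction energy belongs to the phenyl member.

How often such an estimate holds was counted on some computed cases of the class; for further cases it may hold less often.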